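What do people mean by "the barrier" of a step like this one, when a single saddle point can be quoted as several numbers?

The bonds to look at in `O=C(c1ccc2[c:6]([C:3](=[O:9])[O-:4])[n:10][o:7][c:5]2c1)C(F)(F)F>>[O:9]=[C:3]=[O:4].O=C(c1ccc([C:6]#[N:10])[c:5]([O-:7])c1)C(F)(F)F` are C3-C6 and N10-O7, and both have to break. Nothing new joins two atoms that were apart. As drawn, from left to right, this step is a Kemp decarboxylation, in which a 1,2-benzisoxazole-3-carboxylate loses carbon dioxide as the N-O bond breaks, drawn as one step. The reactant is a benzene ring fused to a five-membered ring. The carboxylate stands on C6 and carries its negative charge on O4. C3 departs with O4 and O9 as carbon dioxide. C6 and N10 stay joined and end as the cyano group. O7 stays on C5 and ends as the oxygen with the negative charge. The ketone with its trifluoromethyl group appears on both sides as drawn.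

Now to your question. How high does the saddle point stand above the reactant? How far does that number move with the kind of energy, with the level and with the medium?

We need a convention to begin with: unless the sentence names something else, read every energy as electronic energy at ωB97M-V/def2-TZVP on geometries from B3LYP-D3(BJ)/ma-def2-SVP (with p functions on hydrogen) in a conductor-like polarizable continuum model of acetonitrile and every barrier as measured from the reactant at its lowest located minimum; the geometries were optimised in that medium too. On that footing the step has a 27.6 kcal/mol barrier above the reactant at its lowest located minimum, in electronic energy at ωB97M-V/def2-TZVP//B3LYP-D3(BJ)/ma-def2-SVP (with p functions on hydrogen) in a conductor-like polarizable continuum model of acetonitrile.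

Take the kinds of energy in turn. Zero-point energy comes in, and the step shows a 24.7 kcal/mol barrier above the reactant at its lowest located minimum, in electronic energy with zero-point energy at ωB97M-V/def2-TZVP//B3LYP-D3(BJ)/ma-def2-SVP (with p functions on hydrogen) in a conductor-like polarizable continuum model of acetonitrile. Enthalpy is next, with a 25.3 kcal/mol barrier above the reactant at its lowest located minimum, in enthalpy at ωB97M-V/def2-TZVP//B3LYP-D3(BJ)/ma-def2-SVP (with p functions on hydrogen) in a conductor-like polarizable continuum model of acetonitrile. Free energy follows, where the step has a 23.9 kcal/mol barrier above the reactant at its lowest located minimum, in free energy (harmonic, 1 atm) at ωB97M-V/def2-TZVP//B3LYP-D3(BJ)/ma-def2-SVP (with p functions on hydrogen) in a conductor-like polarizable continuum model of acetonitrile.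

The treatment of low modes after Grimme gives each vibration an entropy between that of a harmonic oscillator and that of a free rotor, closer to the rotor the softer the vibration, while zero-point energy and enthalpy stay harmonic. Under that treatment the step has a 24.2 kcal/mol barrier above the reactant at its lowest located minimum, in free energy (low modes after Grimme, 1 atm) at ωB97M-V/def2-TZVP//B3LYP-D3(BJ)/ma-def2-SVP (with p functions on hydrogen) in a conductor-like polarizable continuum model of acetonitrile.

The standard state comes next: the harmonic treatment gives a 23.9 kcal/mol barrier above the reactant at its lowest located minimum, in free energy (harmonic, 1 M) at ωB97M-V/def2-TZVP//B3LYP-D3(BJ)/ma-def2-SVP (with p functions on hydrogen) in a conductor-like polarizable continuum model of acetonitrile, and the low-mode treatment gives a 24.2 kcal/mol barrier above the reactant at its lowest located minimum, in free energy (low modes after Grimme, 1 M) at ωB97M-V/def2-TZVP//B3LYP-D3(BJ)/ma-def2-SVP (with p functions on hydrogen) in a conductor-like polarizable continuum model of acetonitrile.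

Now keep the geometries and change the level: the barrier in electronic energy above the reactant at its lowest located minimum in a conductor-like polarizable continuum model of acetonitrile, always with the saddle point and the minima on both sides as optimised at B3LYP-D3(BJ)/ma-def2-SVP (with p functions on hydrogen), comes to 20.0 kcal/mol at B3LYP-D3(BJ)/ma-def2-SVP (with p functions on hydrogen), 28.7 kcal/mol at M06-2X/def2-TZVP, 26.4 kcal/mol at ωB97X-D/def2-TZVP and 27.6 kcal/mol at ωB97M-V/def2-TZVP.

The medium remains. For one continuum, going from the gas phase to a conductor-like polarizable continuum model of dichloromethane at B3LYP-D3(BJ)/ma-def2-SVP (with p functions on hydrogen), both on the geometries optimised in a conductor-like polarizable continuum model of acetonitrile, in electronic energy, raises the barrier, counted from the reactant at its lowest located minimum, by 11.0 kcal/mol. For the medium of the geometry, going from the gas phase to a conductor-like polarizable continuum model of acetonitrile at B3LYP-D3(BJ)/ma-def2-SVP (with p functions on hydrogen), both on the geometries optimised in a conductor-like polarizable continuum model of acetonitrile, in electronic energy, raises the barrier, counted from the reactant at its lowest located minimum, by 12.2 kcal/mol. For the third, going from the gas phase to a conductor-like polarizable continuum model of water at B3LYP-D3(BJ)/ma-def2-SVP (with p functions on hydrogen), both on the geometries optimised in a conductor-like polarizable continuum model of acetonitrile, in electronic energy, raises the barrier, counted from the reactant at its lowest located minimum, by 12.5 kcal/mol.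

And where does the step lead? The geometry's own level gives a reaction energy that comes to -25.0 kcal/mol between the minima at the two ends of the path, in electronic energy at B3LYP-D3(BJ)/ma-def2-SVP (with p functions on hydrogen) in a conductor-like polarizable continuum model of acetonitrile. The path ends with a reaction energy that comes to -26.2 kcal/mol between the minima at the two ends of the path, in electronic energy at ωB97M-V/def2-TZVP//B3LYP-D3(BJ)/ma-def2-SVP (with p functions on hydrogen) in a conductor-like polarizable continuum model of acetonitrile.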